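How far along its path does the saddle point of this step lie, and does the step go with its class?

Start with the groups on the reacting atoms in the reaction as drawn, `C[c:2]1[n:5][n:6][cH:3][n:10][n:4]1.FC(F)(F)[CH:1]=[CH2:7]>>C[C@@:2]12[N:5]=[N:6][C@@H:3]([N:10]=[N:4]1)[CH2:7][C@@H:1]2C(F)(F)F`. C2 carries a methyl group and C3 carries a single hydrogen. C1 carries a trifluoromethyl group and one hydrogen, and C7 is a methylene end with two hydrogens. C2 and C3 each have two ring nitrogens beside them: N4 and N5 flank C2, while N6 and N10 flank C3.

The step drawn here, read from left to right, is a Diels-Alder reaction of an azine with an alkene.

Now take the molecules one at a time. The azine, `Cc1nncnn1`, is a six-membered ring of four nitrogens and two carbons, and the two carbons stand opposite each other across the ring. The methyl group is its single substituent. The alkene, `[CH2:7]=[CH:1]C(F)(F)F`, has one carbon-carbon double bond, C1-C7, and its three fluorines sit on the carbon attached to C1.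

Next, the bonds. Two bonds form: C2-C1 joins the ring carbon bearing the methyl group to the alkene carbon bearing the trifluoromethyl group, and C3-C7 joins the ring carbon bearing the hydrogen to the methylene end. No bond breaks as drawn. Everything else that changes is the order of a bond already present. C1-C7 drops to a single bond. In the ring, C2-N4, C2-N5, N10-C3 and N6-C3 each drop to a single bond, while N4-N10 and N5-N6 each rise to a double bond.

The product, `C[C@:2]12[N:5]=[N:6][C@H:3]([CH2:7][C@@H:1]1C(F)(F)F)[N:10]=[N:4]2`, has C2 and C3 as bridgeheads joined by three bridges of two atoms each: N5 and N6 in one, N4 and N10 in the second, C1 and C7 in the third. All four nitrogens remain in the product. The methyl group stays on C2 and the trifluoromethyl group stays on C1, so these two groups now stand on directly bonded carbons. C3 keeps its hydrogen, and C7 is a methylene group between C3 and C1.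

A bond's progress is the share made of its change in Wiberg bond order from end to end of the path; the energies, electronic, in the gas phase, at B3LYP-D3(BJ)/def2-SVP, count from the complex of the two partners. The step has a barrier of 18.4 kcal/mol and a reaction energy of -16.7 kcal/mol. At the saddle point C2-C1 measures 2.25 Å (bond order 0.33) and C3-C7 measures 2.07 Å (bond order 0.40). There the two forming bonds have come 39% of their way on the mean; in its class, 210 steps computed alike, the median is 42% and eight of ten lie between 39% and 44%: this step lies at the lower edge of that span. These steps split at their median reaction energy, -7.0 kcal/mol: the more downhill half has its saddle points at a median of 41%, the other half at 43%: in this class the bonds have come less far at the saddle points of the more downhill steps; this step is of the more downhill half. Its class beside two others computed alike, in the order of their median reaction energies; each gives that median and the median of how far the bonds have come at the saddle points: a 1,3-dipolar cycloaddition of a sulfine (a thiocarbonyl oxide) to an alkyne, 405 steps: -57.5 kcal/mol, 30%; a [3,3]-sigmatropic rearrangement of an allylic cyanate or thiocyanate to an isocyanate or isothiocyanate, 162 steps: -29.8 kcal/mol, 38%; this step's class, 210 steps: -7.0 kcal/mol, 42%. At the more reliable ωB97M-V/def2-TZVP the median reaction energy for this step's class would be about -13 kcal/mol in place of -7.0 kcal/mol. At ωB97M-V/def2-TZVP the median reaction energy for the 1,3-dipolar cycloaddition of a sulfine to an alkyne would be about -50 kcal/mol in place of -57.5 kcal/mol.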